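The one bond to break in `C[C@:9]1(c2ncco2)[CH:5]=[CH:7][O:6]1>>C/[C:9](c1ncco1)=[CH:5]/[CH:7]=[O:6]` is O6-C9. Three other bonds change order: C5-C9 rises to a double bond, O6-C7 rises to a double bond, and C7-C5 drops to a single bond. As drawn, from left to right, this step is a four-electron ring opening of a 2H-oxete.

The drawn reactant holds a four-membered ring. Its atoms are O6, C9, C5 and C7. C9 carries a methyl group and an oxazole ring, attached through the carbon between the ring nitrogen and the ring oxygen. O6 and C9 are the two ends of the breaking bond, so those are the atoms to watch.

For these notes, bond orders are Wiberg bond orders in the IAO basis and charges are IAO charges, at B3LYP-D3(BJ)/def2-SVP. Questions for the saddle point: how long has the breaking bond become? How far has each of the four bonds moved? Which end of the breaking bond takes up electrons? Where on the path does the saddle point lie?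

Length of the breaking bond: the calculation has O6-C9 at 1.50 Å at the reactant end of the path and O6-C9 at 2.06 Å at the transition state. That same bond stands at a bond order of 0.42 for O6-C9, and O6-C9 has made 57% of its change in bond order. For the two bonds drawn double on the right of the arrow, the saddle point carries a bond order of 1.35 for O6-C7 and a bond order of 1.14 for C5-C9. The remaining bond comes in with a bond order of 1.55 for C7-C5.

Now the electrons. For the oxygen end, the calculation has -0.38 e on O6 at the reactant end of the path and -0.45 e on O6 at the transition state. For the carbon end, it has 0.23 e on C9 at the reactant end of the path and 0.22 e on C9 at the transition state.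

Position on the path: the saddle point is central, and the path has a single stage.

Now the energies. Barriers are counted from the minimum at the reactant end of the path; unless something else is named they are given in electronic energy with zero-point energy, in the gas phase, at ωB97M-V/def2-TZVP//B3LYP-D3(BJ)/def2-SVP. How high is the climb? In the calculation, on the geometries optimised at B3LYP-D3(BJ)/def2-SVP, the saddle point's and those of the minima on both sides, the barrier in electronic energy with zero-point energy above the minimum at the reactant end of the path in the gas phase comes to 17.9 kcal/mol at B3LYP-D3(BJ)/def2-SVP, 26.1 kcal/mol at M06-2X/6-311+G(d,p), 22.0 kcal/mol at PBE0-D3(BJ)/def2-SVP, 22.7 kcal/mol at ωB97X-D/6-311+G(d,p) and 23.7 kcal/mol at ωB97M-V/def2-TZVP. Does a continuum medium move it? Going from the gas phase to a conductor-like polarizable continuum model of acetonitrile at B3LYP-D3(BJ)/def2-SVP, in electronic energy, lowers the barrier, counted from the reactant at its lowest located minimum, by 1.7 kcal/mol. Where does the step end? The two ends of the path are separated by a reaction energy of -21.3 kcal/mol in electronic energy with zero-point energy between the minima at the two ends of the path at ωB97M-V/def2-TZVP//B3LYP-D3(BJ)/def2-SVP in the gas phase.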